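`CCc1cn[c:3]([O:6]/[CH:8]=[N:7]/C)nc1`

A: The forecaster thought of C3 on seeing `CCc1cn[c:3]([O:6]/[CH:8]=[N:7]/C)nc1>>CCc1cn[c:3]([N:7](C)[CH:8]=[O:6])nc1`: a ring carbon between two ring nitrogens should be strongly electron-poor and open to nucleophilic attack.

B: Read me the drawing before the attack. What is bonded to what?

A: In the reactant C3 belongs to a six-membered ring with two nitrogens, and an ethyl group stands on the ring carbon opposite it. O6 joins C3 to C8, and C8 carries a hydrogen and a double bond to N7, which bears a methyl group. In the product N7 stands on C3 and keeps its methyl group, while C8 keeps its hydrogen and holds O6 by a double bond.

B: Which bonds change, then?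

A: C3-N7 forms and C3-O6 breaks. O6-C8 rises to a double bond and C8-N7 drops to a single bond.

A: The step drawn here, read from left to right, is a Chapman rearrangement.

B: What route to C3 was open to N7?

A: The forecaster pictured N7 approaching C3 through a tight cyclic arrangement, with only O6 and C8 between them. It reasoned that C3-O6 would stretch while the electrons of O6 were pushed toward C8.

B: What would that cost?

A: The forecaster expected a poor attack angle at C3, and it thought that this would be costly.

B: Anything on the other side of the ledger?

A: The two ring nitrogens should stabilise the negative charge building on the ring during attack. The forecaster judged that these two opposing factors would set the barrier.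

B: And the shape of the saddle point?

A: The forecaster expected both partial bonds to be long and of comparable length, with C3-N7 somewhat longer than C3-O6. It reasoned that the ring carbon would lie roughly midway between its two partners. The forecaster concluded that the cyclic arrangement would force a symmetric structure, and that the transition state would be central.

B: On to the energies. How high is the climb?

A: Unless something else is named, an energy here is an enthalpy at ωB97M-V/def2-TZVP on geometries from B3LYP-D3(BJ)/def2-SVP in the gas phase and a barrier is counted from the minimum at the reactant end of the path. One set of structures, the saddle point and the minima on both sides as optimised at B3LYP-D3(BJ)/def2-SVP, gives a barrier in enthalpy above the minimum at the reactant end of the path in the gas phase of 33.8 kcal/mol at B3LYP-D3(BJ)/def2-SVP, 31.9 kcal/mol at PBE0-D3(BJ)/def2-SVP, 34.8 kcal/mol at ωB97X-D/6-311+G(d,p), 34.4 kcal/mol at ωB97X-D/def2-SVP and 35.3 kcal/mol at ωB97M-V/def2-TZVP. The blind forecast of 30.0 kcal/mol for the barrier in enthalpy above the minimum at the reactant end of the path at ωB97M-V/def2-TZVP//B3LYP-D3(BJ)/def2-SVP in the gas phase proved 5.3 kcal/mol too low.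

B: And from one end of the path to the other?

A: For the whole step the calculation has a -15.5 kcal/mol reaction energy at ωB97M-V/def2-TZVP//B3LYP-D3(BJ)/def2-SVP in the gas phase, in enthalpy, between the minima at the two ends of the path.

B: Now the carbon-oxygen bond that breaks. How long does it get?

A: The optimised reactant has C3-O6 measuring 1.37 Å at the reactant end of the path, and the saddle point has C3-O6 measuring 1.67 Å at the transition state. The forecast of 1.85 Å for C3-O6 proved 0.18 Å too long.

B: And the bond to nitrogen?

A: The product end has C3-N7 measuring 1.40 Å at the product end of the path, and the saddle point has C3-N7 measuring 1.79 Å at the transition state. The forecast of 1.95 Å for C3-N7 proved 0.16 Å too long.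

B: What do the bond orders say at that point?

A: Bond orders are Wiberg bond orders in the IAO basis and charges are IAO charges, at B3LYP-D3(BJ)/def2-SVP. The saddle point has C3-N7 with a bond order of 0.51 at the transition state and C3-O6 with a bond order of 0.57. Around C8 the same structure has O6-C8 with a bond order of 1.29 and C8-N7 with a bond order of 1.60.

B: Where does the charge go on the two heteroatoms?

A: O6 carries -0.31 e on O6 at the reactant end of the path and then -0.37 e on O6 at the transition state. N7 carries -0.32 e on N7 at the reactant end of the path and then -0.21 e on N7 at the transition state.

B: How far along the path does that put the saddle point?

A: C3-N7 has covered 47% of the way to its product bond order, and C3-O6 has covered 40% of the way to its product bond order. On average the two forming and breaking bonds stand at 44% of their change in bond order, alongside a synchronicity of 0.92 at the transition state. The blind forecast that the transition state would be central holds: the saddle point is central.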